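In the reactant `C/[C:5](O)=[C:9](\C)[CH:7](C)[CH:1]=O` the formyl carbon C1 is bonded to C7, a saturated carbon that also carries a methyl group and a hydrogen. C7 is joined to C9, and C9 is drawn with a double bond to C5. C9 bears a methyl group; C5 bears a methyl group and a hydroxyl group. In the product `C[C:5](O)([CH:1]=O)/[C:9](C)=[CH:7]\C` the formyl group stands on C5, which now has four single bonds: to its methyl group, to the hydroxyl oxygen, to C1 and to C9. The step is thus a shift of the formyl group from one end of a three-carbon unit to the other. C5-C1 forms and C7-C1 breaks. C5-C9 drops to a single bond, and C7-C9 rises to a double bond. The carbon-oxygen double bond of the formyl group is drawn the same on both sides, and the hydroxyl group keeps its hydrogen. At the saddle point the reacting atoms C1, C7, C9 and C5 form a ring of four atoms, with C1 between the carbon that it leaves and the carbon that it joins.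

How high is the barrier of such a shift, and how does the number depend on the level at which the energy is evaluated? The saddle point and the minima on both sides were optimised at B3LYP-D3(BJ)/def2-SVP, and every other level is a single point on those structures. As to the convention, barriers are counted from the minimum at the reactant end of the path; unless something else is named they are given in electronic energy, in the gas phase, at B3LYP-D3(BJ)/def2-SVP. For the formyl shift the geometry's own level gives a barrier of 51.2 kcal/mol in electronic energy above the minimum at the reactant end of the path at B3LYP-D3(BJ)/def2-SVP in the gas phase. Across the step the same treatment yields a 4.4 kcal/mol reaction energy in electronic energy between the minima at the two ends of the path at B3LYP-D3(BJ)/def2-SVP in the gas phase.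

What does each of the other levels give? The closest in name has the same basis set, and there the shift of the formyl group has a barrier of 51.5 kcal/mol in electronic energy above the minimum at the reactant end of the path at B3LYP/def2-SVP//B3LYP-D3(BJ)/def2-SVP in the gas phase. Set against the geometry's own level, in electronic energy in the gas phase, the change from B3LYP-D3(BJ)/def2-SVP to B3LYP/def2-SVP//B3LYP-D3(BJ)/def2-SVP moves the barrier, counted from the minimum at the reactant end of the path, by 0.3 kcal/mol, which counts as about the same. The reaction energy comes out as a 5.1 kcal/mol reaction energy in electronic energy between the minima at the two ends of the path at B3LYP/def2-SVP//B3LYP-D3(BJ)/def2-SVP in the gas phase. The next level in the series assigns the saddle point a barrier of 51.1 kcal/mol in electronic energy above the minimum at the reactant end of the path at M06-2X/def2-TZVP//B3LYP-D3(BJ)/def2-SVP in the gas phase. Here in electronic energy in the gas phase, the change from B3LYP-D3(BJ)/def2-SVP to M06-2X/def2-TZVP//B3LYP-D3(BJ)/def2-SVP moves the barrier, counted from the minimum at the reactant end of the path, by 0.1 kcal/mol, which counts as about the same. Between the two ends it finds a 3.9 kcal/mol reaction energy in electronic energy between the minima at the two ends of the path at M06-2X/def2-TZVP//B3LYP-D3(BJ)/def2-SVP in the gas phase. The remaining level returns a barrier of 53.1 kcal/mol in electronic energy above the minimum at the reactant end of the path at ωB97M-V/def2-TZVP//B3LYP-D3(BJ)/def2-SVP in the gas phase, accompanied by a 4.0 kcal/mol reaction energy in electronic energy between the minima at the two ends of the path at ωB97M-V/def2-TZVP//B3LYP-D3(BJ)/def2-SVP in the gas phase. For this last comparison, in electronic energy in the gas phase, the change from B3LYP-D3(BJ)/def2-SVP to ωB97M-V/def2-TZVP//B3LYP-D3(BJ)/def2-SVP raises the barrier, counted from the minimum at the reactant end of the path, by 1.9 kcal/mol.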